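Question: how does `CC(C)(CN)CC=O` release dihydrogen to give `CC(C)(C=C=O)CN`, and where along the path do the bonds change?

Start with what is drawn. The labelled reaction is `CC(C)(CN)[CH2:4][CH:8]=O>>CC(C)(CN)[CH:4]=[C:8]=O.[H][H]`. C8 is the carbonyl carbon of an aldehyde group and carries H8. Its neighbour C4 is a methylene carbon, and H4 is a hydrogen on it. On the other side, C4 is joined to a quaternary carbon that bears two methyl groups and an aminomethyl group. None of these outer groups takes part in the bond changes. C4-H4 breaks, C8-H8 breaks, and H4-H8 forms. C4-C8 rises to a double bond while the carbonyl oxygen stays on C8, so the carbon product is a ketene. The four reacting atoms H8, C8, C4 and H4 form a ring of four atoms at the transition state.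

What would one expect from the structures alone? The forecaster reasoned that both hydrogens leave within one four-membered cyclic arrangement, so it expected no intermediate and a path in a single stage. The forecaster judged such a four-centre loss of dihydrogen to be costly, since two strong bonds from carbon to hydrogen would have to give way while the new bond formed across poor overlap. The groups on the quaternary carbon were expected to leave the character of the step unchanged, and the barrier was guessed in the range that the forecaster thought typical for these eliminations. On the sequence, the forecaster argued that C4-H4 would have to lengthen before H4 could reach H8, so C4-H4 should change before H4-H8. The forecaster assumed the products to lie above the aldehyde in energy, and it therefore expected a late transition state.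

Now follow the path from the reactant end. Two conventions come first. For the energies, what follows is electronic energy at B3LYP-D3(BJ)/def2-SVP in the gas phase wherever nothing else is named, with each barrier counted from the minimum at the reactant end of the path. For the bonds, bond orders are Wiberg bond orders in the IAO basis and charges are IAO charges.

Look at the start of the stretch, at the two hydrogens and the carbons that carry them: at 3% of the stretch of the path in which the bonds change the electronic energy at B3LYP-D3(BJ)/def2-SVP in the gas phase is 25.3 kcal/mol above the minimum at the reactant end of the path, with H4-H8 at 1.89 Å (bond order 0.00), C4-H4 at 1.18 Å (0.80), C8-H8 at 1.13 Å (0.88).

The next place to look is the top of the energy profile, at the same three bonds of the four-membered ring. There, at 50% of that stretch the energy is 83.6 kcal/mol, with H4-H8 at 1.04 Å (bond order 0.28), C4-H4 at 1.75 Å (0.23), C8-H8 at 1.32 Å (0.51). The climb to this point is a barrier of 83.6 kcal/mol in electronic energy above the minimum at the reactant end of the path at B3LYP-D3(BJ)/def2-SVP in the gas phase. A single-point energy on the same geometry yields a barrier of 86.7 kcal/mol in electronic energy above the minimum at the reactant end of the path at ωB97M-V/def2-TZVP//B3LYP-D3(BJ)/def2-SVP in the gas phase. As to the height, the blind forecast of 84.0 kcal/mol for the barrier in electronic energy above the minimum at the reactant end of the path at B3LYP-D3(BJ)/def2-SVP in the gas phase lies 0.4 kcal/mol over the calculated value and counts as a hit.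

Where does the transition state lie? The transition state lies at 50% of the stretch of the path in which the bonds change. The blind forecast that the transition state would be late does not hold: judged by how far the bond changes have come, the transition state is central.

How far has each bond come at the saddle point? In the calculation, at the transition state, H4-H8 is less advanced than C4-H4, and C4-H4 is further along than C8-H8 at the transition state. Now the sequence along the whole path. The blind forecast that C4-H4 would change before H4-H8 along the path has the numbers leaning in its favour: they put C4-H4 ahead, though not by enough on every measure for a firm call.

What remains is the number of stages: the forecast that the path would run in one stage holds: the path has a single stage.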